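Start with what hangs on each reacting atom in `CS[C:4](=[S:7])[O:1][CH2:8][CH2:9]c1c(F)c(F)c(F)c(F)c1F>>CS[C:4]([SH:7])=[O:1].Fc1c(F)c(F)c([CH:9]=[CH2:8])c(F)c1F`. C4 carries a methylthio group, a double bond to S7 and a single bond to O1. O1 runs on to the methylene carbon C8. Next door, C9 holds H9 and a pentafluorophenyl ring. The step drawn here, read from left to right, is a Chugaev elimination. Across the arrow, H9-S7 forms, and H9-C9 and C8-O1 break. C9-C8 rises to a double bond, O1-C4 rises to a double bond and C4-S7 drops to a single bond. The ester part leaves as `CSC(=O)S` and the carbon part as the alkene `C=Cc1c(F)c(F)c(F)c(F)c1F`. At the transition state the reacting atoms form a ring of six atoms.

The forecaster reasoned that all three bond changes would belong to one transition state. It expected the electrons to flow around the ring in a single motion. It reasoned that the pentafluorophenyl ring should make H9 more acidic. It thought that negative charge building on C9 should be stabilised by that ring. The forecaster concluded that H9-S7 should change before C8-O1. It judged that the transition state should sit roughly midway between the two ends. The forecaster thought that conjugation of the new alkene with the ring would lower the barrier, and it guessed a figure for that barrier.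

Now to the calculated path. Unless something else is named, barriers are counted from the minimum at the reactant end of the path and given in electronic energy, in the gas phase, at B3LYP-D3(BJ)/def2-SVP. The bond orders are of Wiberg's kind, in the IAO basis. Keep an eye on H9, S7, C9 and C8-O1: 4% into the stretch of the path in which the bonds change, the electronic energy at B3LYP-D3(BJ)/def2-SVP in the gas phase stands at 16.1 kcal/mol above the minimum at the reactant end of the path; H9-S7 is 2.21 Å long (bond order 0.06), H9-C9 is 1.10 Å long (0.86), C8-O1 is 1.48 Å long (0.88).

Where does the transition state lie? The transition state is reached at 55% of the stretch of the path in which the bonds change. The blind forecast that the transition state would be central holds: at the transition state the three forming and breaking bonds stand, on average, at 49% of their change in bond order; under 40% counts as early and over 60% as late, so it is central; the per cent of the stretch measures something else, the place on the way.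

How high is the climb? The climb comes out as a barrier of 43.5 kcal/mol at ωB97M-V/def2-TZVP//B3LYP-D3(BJ)/def2-SVP in the gas phase, in electronic energy, above the minimum at the reactant end of the path. Beside it stands a barrier of 38.5 kcal/mol at B3LYP-D3(BJ)/def2-SVP in the gas phase, in electronic energy, above the minimum at the reactant end of the path. The blind forecast of 31.0 kcal/mol for the barrier in electronic energy above the minimum at the reactant end of the path at B3LYP-D3(BJ)/def2-SVP in the gas phase was 7.5 kcal/mol too low.

How many stages does the path take? The blind forecast that the path would run in one stage holds: the path runs in one stage.

Which of H9-S7 and C8-O1 changes first? The forecast that H9-S7 would change before C8-O1 along the path stays open: the calculation does not settle it.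

Look once more at H9-S7, H9-C9 and C8-O1: 98% into the stretch of the path in which the bonds change, the electronic energy at B3LYP-D3(BJ)/def2-SVP in the gas phase stands at 19.4 kcal/mol above the minimum at the reactant end of the path; H9-S7 is 1.35 Å long (bond order 0.92), H9-C9 is 2.02 Å long (0.04), C8-O1 is 2.28 Å long (0.06). From the point at 98% of that stretch the energy has 16.2 kcal/mol yet to fall to the minimum at the product end of the path. The calculation gives a reaction energy of 3.2 kcal/mol at B3LYP-D3(BJ)/def2-SVP in the gas phase, in electronic energy, between the minima at the two ends of the path.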